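`[N:5]1([CH2:1][CH2:7][CH:4]([C:3](=O)N)[CH2:8][CH2:6]1)[CH2:2][C@H](COc1cc2oc(cc(C)c2cc1)=O)O`

A: Two groups flank this ring: a carboxamide on C4 through C4-C3, and on N5 a chain through N5-C2 that carries a hydroxyl and ends, by way of an ether oxygen, on a methyl coumarin.

`[N:5]1([CH2:1][CH2:7][CH:4]([C:3](=O)N)[CH2:8][CH2:6]1)[CH2:2][C@H](COc1cc2oc(cc(C)c2cc1)=O)O`

B: The moving part is the saturated nitrogen ring C1-C7-C4-C8-C6-N5, closed by the bond N5-C1. No bond forms or breaks: this is a piperidine ring moving out of its chair.

A: What produced the numbers here?

B: Geometries and energies are those of a neural network potential named OrbMol v2.

A: Where do the ring's substituents stand at the start?

B: In the chair, C3 on C4 is axial and C2 on N5 is equatorial.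

A: Then tell me the blind forecast, made from the drawing and the motion alone.

B: The forecaster took the familiar climb of a saturated amine ring from chair to twist-boat as the baseline, over a crest where several torsions flatten at once and neighbouring bonds are forced towards eclipsing. It reasoned that N5 softened this crest a little, with its shorter bonds, its missing substituent and its flexible pyramidalisation, and it placed the crest somewhat below that of the all-carbon ring. It judged that the start was not the best chair, with the axial carboxamide in gauche contact with ring carbons, and it expected much of that strain to be released on leaving the chair, lowering both the barrier and the final energy relative to the start. It took the side chain on N5 to stay pseudo-equatorial and swing little, with the hydroxyl keeping its hydrogen bond to the nitrogen lone pair at little cost and the coumarin end acting as a spectator. In the twist-boat it pictured C4 and N5 approaching each other across the ring, with the amide hydrogen leaning towards the nitrogen lone pair for some gas-phase stabilisation if the hydroxyl did not compete. On those reasons it settled on a barrier a little under the baseline crest and an end point above the start.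

A: What did the ring actually do?

B: The two minima are a chair and a twist-boat. The group joined through C4-C3 turns as well. The ring's puckering amplitude moves from 0.57 Å through 0.59 Å at the saddle to 0.80 Å. The sum of the three bond angles at N5 is about 335° in the chair, 331° at the saddle and about 335° in the twist-boat.

A: And the energy?

B: Gas-phase electronic energy is meant, counted from the starting minimum. This step carries a barrier of 9.7 kcal/mol. The path was followed from one starting conformer.

A: How did the forecast do there?

B: On the barrier the forecaster named 9.5 kcal/mol, which is 0.2 kcal/mol too low.

A: What stands behind these energies?

B: The potential approximates ωB97M-V in def2-TZVPD.

A: And the end of the step?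

B: The second minimum sits 4.7 kcal/mol above the first. The same profile holds 5.0 kcal/mol for the reverse step. The forecast of 4.0 kcal/mol for the end minus the start was 0.7 kcal/mol too low.

A: What does this start tell us about the ring's other chair?

B: A chair with an axial group need not be the lower of the ring's two chairs. The step ends short of the inverted chair, which was not computed.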